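In the reaction `C[S@:8](=[O:4])[CH2:2]/[CH:9]=[CH:6]/c1ccc(Cl)cc1>>C[S:8][O:4][C@@H:6](c1ccc(Cl)cc1)[CH:9]=[CH2:2]`, sulfur S8 of the reactant bears a methyl group and the oxygen O4, and a para-chlorophenyl group sits on the alkene carbon C6. The step drawn here, read from left to right, is a [2,3]-sigmatropic rearrangement of an allylic sulfoxide or selenoxide (the Mislow-Evans type). The reactant is a neutral sulfoxide. As drawn, S8 is double-bonded to O4 and singly bonded to the methyl carbon and to the methylene carbon C2, and it is a stereocentre. C2, C9 and C6 make up the three-carbon allyl unit. C2 is bonded to sulfur at one end of this unit, and the aryl group stands on C6 at the other end. The double bond of the reactant joins C9 to C6 and is drawn trans, and each of these two carbons bears one hydrogen. The chlorine stands para to the ring carbon bonded to C6, and neither it nor the methyl group takes part in any bond change. Reactant and product are isomers, and the whole change takes place within one molecule. One bond forms and one breaks. C6-O4 forms, joining the oxygen to the aryl-bearing carbon. C2-S8 breaks, which detaches sulfur from the methylene carbon. C9-C2 rises to a double bond, C6-C9 drops to a single bond, and S8-O4 drops to a single bond. At the saddle point the reacting atoms S8, O4, C6, C9 and C2 form a ring of five atoms. The product is an allylic sulfenate ester with a terminal double bond that ends in the methylene carbon C2. Its oxygen O4 links S8 to C6, and C6 now bears O4, a hydrogen, the aryl group and C9, which makes it the stereocentre of the product. Counted from the reactant at its lowest located minimum: electronic energies, gas phase, geometries from B3LYP-D3(BJ)/def2-SVP throughout. From B3LYP/def2-SVP to B3LYP-D3(BJ)/def2-SVP this step's barrier goes from 14.1 kcal/mol to 13.3 kcal/mol: by -0.8 kcal/mol. For that change the class's median is -0.8 kcal/mol over 63 steps computed alike; eight of ten lie between -1.4 kcal/mol and 0.0 kcal/mol; this step lies inside that span. What to allow for on a next step of this class computed alike: 0.8 kcal/mol around the barrier at B3LYP/def2-SVP with the class's median added, as in eight of ten or more of these steps. For this step too the sum came within the allowance: 13.3 kcal/mol, 0.0 kcal/mol from its barrier at B3LYP-D3(BJ)/def2-SVP; with nothing added the two barriers lie 0.8 kcal/mol apart; this step is one of the 63 steps counted. This step's barrier is better taken from ωB97M-V/def2-TZVP, which on the same geometries gives 26.3 kcal/mol.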